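On the left of `O=C1CC[N+:3](=[CH2:6])[N-:7]1.COC[C:1](C)=[CH2:8]>>COC[C@:1]1(C)[N:7]2C(=O)CC[N:3]2[CH2:6][CH2:8]1` you find a carbonyl group on N7, and a methyl group and a methoxymethyl group on C1. The step drawn here, read from left to right, is a 1,3-dipolar cycloaddition of an azomethine imine to an alkene. What are you looking at in the azomethine imine? It is a five-membered ring of two adjacent nitrogens and three carbons. N3 carries the formal plus charge and a double bond to the methylene carbon C6, and N7 carries the formal minus charge. And its partner? That is an alkene, in which C1 is double-bonded to the methylene carbon C8. Now turn to the right side, where you find one neutral molecule with two five-membered rings sharing the nitrogen-nitrogen bond. Which bonds are new there? C6-C8 forms, and N7-C1 forms. Which bonds are gone? You lose the two double bonds: C6-N3 drops to a single bond, and C8-C1 drops to a single bond. The new ring runs through C1, C8, C6, N3 and N7. What does C1 hold on the product side? It holds the methyl group, the methoxymethyl group, C8 and N7, and it is drawn as a stereocentre. N3 and N7 carry no formal charge there. The geometries come from B3LYP-D3(BJ)/def2-SVP and stay the same at both levels; each reaction energy is taken between the separate, relaxed molecules of the two sides; the energies are electronic, in the gas phase. The reaction energy of this step is -37.9 kcal/mol at B3LYP/def2-SVP, -47.6 kcal/mol at B3LYP-D3(BJ)/def2-SVP: the reaction energy shifts by -9.7 kcal/mol. In this class, with 494 steps counted, the median shift is -8.6 kcal/mol, with eight of ten between -10.2 kcal/mol and -7.3 kcal/mol; this step is among those counted and lies inside that span. On a further step of the class, the estimate of the reaction energy at B3LYP-D3(BJ)/def2-SVP is the value at B3LYP/def2-SVP less 8.6 kcal/mol; 1.6 kcal/mol is the margin, that span's farthest reach from its median; it is the shift's spread that the margin measures: how near either level comes to the true value is another matter. Applied to this step, the rule turns -37.9 kcal/mol into -46.5 kcal/mol (less 8.6 kcal/mol); the calculation at B3LYP-D3(BJ)/def2-SVP has -47.6 kcal/mol, 1.1 kcal/mol away, inside the margin; if the 8.6 kcal/mol is left out, the gap comes to 9.7 kcal/mol.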